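`CC[N+:3](=[CH2:1])[C-:5](C#N)[C:7](C1CCC1)=[O:6]`

The methylene carbon C1 is bonded to the positively charged nitrogen N3, which also carries an ethyl group. Next to N3 stands the negatively charged carbon C5, which bears a cyano group and the acyl carbon C7. C7 carries a cyclobutyl ring and the oxygen O6. The reaction as drawn is `CC[N+:3](=[CH2:1])[C-:5](C#N)[C:7](C1CCC1)=[O:6]>>CC[N:3]1[CH2:1][O:6][C:7](C2CCC2)=[C:5]1C#N`.

As drawn, from left to right, this step is a ring closure of an acyl azomethine ylide to a 4-oxazoline.

The one new bond is C1-O6: C1-O6 forms. In the drawing, N3-C1 drops to a single bond, C7-O6 drops to a single bond, and C5-C7 rises to a double bond. The product holds a five-membered ring of N3, C1, O6, C7 and C5. How high is the saddle point of this step, and how far does that number differ from level to level? What does the reaction energy come to at each level?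

The saddle point and the minima on both sides were optimised at B3LYP-D3(BJ)/def2-SVP, and each further level named here is a single point on those geometries. The level is B3LYP-D3(BJ)/def2-SVP in the gas phase, the energies are given in electronic energy and a barrier is counted from the reactant at its lowest located minimum, unless something else is named. The calculation finds a barrier of 9.1 kcal/mol above the reactant at its lowest located minimum, in electronic energy at B3LYP-D3(BJ)/def2-SVP in the gas phase. With the dispersion term left out, those geometries yield a barrier of 9.4 kcal/mol above the reactant at its lowest located minimum, in electronic energy at B3LYP/def2-SVP//B3LYP-D3(BJ)/def2-SVP in the gas phase. With the dispersion term kept and the basis set exchanged, the same geometries give a barrier of 7.9 kcal/mol above the reactant at its lowest located minimum, in electronic energy at B3LYP-D3(BJ)/6-31G(d)//B3LYP-D3(BJ)/def2-SVP in the gas phase. The next level on those geometries has a barrier of 7.7 kcal/mol above the reactant at its lowest located minimum, in electronic energy at PBE0-D3(BJ)/def2-TZVP//B3LYP-D3(BJ)/def2-SVP in the gas phase. The last level on those geometries comes out at a barrier of 7.2 kcal/mol above the reactant at its lowest located minimum, in electronic energy at ωB97M-V/def2-TZVP//B3LYP-D3(BJ)/def2-SVP in the gas phase.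

Now the reaction energies. The geometry's own level has a reaction energy of -2.7 kcal/mol between the reactant and the product, each at its lowest located minimum, in electronic energy at B3LYP-D3(BJ)/def2-SVP in the gas phase. With the dispersion term left out, those geometries yield a reaction energy of -3.4 kcal/mol between the reactant and the product, each at its lowest located minimum, in electronic energy at B3LYP/def2-SVP//B3LYP-D3(BJ)/def2-SVP in the gas phase. With the exchanged basis set, the same geometries give a reaction energy of -4.2 kcal/mol between the reactant and the product, each at its lowest located minimum, in electronic energy at B3LYP-D3(BJ)/6-31G(d)//B3LYP-D3(BJ)/def2-SVP in the gas phase. Next stands a reaction energy of -7.0 kcal/mol between the reactant and the product, each at its lowest located minimum, in electronic energy at PBE0-D3(BJ)/def2-TZVP//B3LYP-D3(BJ)/def2-SVP in the gas phase. The last level on those geometries has a reaction energy of -8.8 kcal/mol between the reactant and the product, each at its lowest located minimum, in electronic energy at ωB97M-V/def2-TZVP//B3LYP-D3(BJ)/def2-SVP in the gas phase.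

How large is each shift in the barrier? For the dispersion term, at B3LYP-D3(BJ)/def2-SVP, in electronic energy, the D3(BJ) dispersion term moves the barrier, counted from the reactant at its lowest located minimum, by 0.3 kcal/mol: the two values count as about the same. For the exchanged basis set, set against B3LYP-D3(BJ)/def2-SVP, B3LYP-D3(BJ)/6-31G(d)//B3LYP-D3(BJ)/def2-SVP lowers the barrier, counted from the reactant at its lowest located minimum, by 1.2 kcal/mol; both barriers are in electronic energy in the gas phase. For the next level, set against B3LYP-D3(BJ)/def2-SVP, PBE0-D3(BJ)/def2-TZVP//B3LYP-D3(BJ)/def2-SVP lowers the barrier, counted from the reactant at its lowest located minimum, by 1.4 kcal/mol; both barriers are in electronic energy in the gas phase. For the last level, set against B3LYP-D3(BJ)/def2-SVP, ωB97M-V/def2-TZVP//B3LYP-D3(BJ)/def2-SVP lowers the barrier, counted from the reactant at its lowest located minimum, by 1.9 kcal/mol; both barriers are in electronic energy in the gas phase.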